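Take this step as it is drawn: `C[C:7](C)([N+:1](=O)[O-])[CH2:5][OH:9]>>C[C:7](C)([OH:9])[CH2:5][N+:1](=O)[O-]`. This step is classed by the bonds that change in it: a carbon-nitrogen bond forms, a carbon-oxygen bond forms, a carbon-nitrogen bond breaks and a carbon-oxygen bond breaks; the other members are steps that start from one molecule, taken from two public data sets and computed anew, that share this pattern. Membership goes by the changing bonds and by which of them share an atom, not by what else the molecule bears; the largest member has 9 non-hydrogen atoms.

Now to your bonds. C5-N1 and C7-O9 have to be made; C5-O9 and C7-N1 have to be broken. What are you looking at in the reactant, `C[C:7](C)([CH2:5][OH:9])[N+:1](=O)[O-]`? It is a nitro alcohol. C7 is a quaternary carbon: it bears two methyl groups, the nitro group through N1, and C5. C5 is a methylene carbon, joined to C7 and carrying the hydroxyl oxygen O9. The reactant is a primary alcohol. And N1? As drawn it carries a formal positive charge, with one oxygen double-bonded to it and the other single-bonded and carrying a formal negative charge. O9 bears its hydrogen. Where do the four changing bonds sit? Each of them joins two of the atoms C5, C7, N1 and O9. At the saddle point these reacting atoms form a ring of four atoms. And what do you have on the right of the arrow? The product, `C[C:7](C)([OH:9])[CH2:5][N+:1](=O)[O-]`, is an isomer of the reactant and a tertiary alcohol. Its methylene carbon C5 now bears the nitro group through N1, and C7 now bears the hydroxyl oxygen O9 beside its two methyl groups.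

In this class one molecule passes through the saddle point; level, geometries and harmonic frequencies: B3LYP-D3(BJ)/def2-SVP; an ideal gas, 298.15 K, 1 atm; barriers count from the minimum at the reactant end of the path. To the electronic barrier are added the changes in zero-point energy and thermal enthalpy and the entropy term, which is minus the temperature times the change in entropy. A correction of -4.9 kcal/mol leads from this step's barrier of 71.9 kcal/mol in electronic energy to 67.0 kcal/mol in free energy. One molecule keeps its translation and nearly all its rotation: the entropy term alone comes to -1.4 kcal/mol. Over 104 counted steps of the class: a median correction of -4.1 kcal/mol, -5.5 kcal/mol to -2.4 kcal/mol for four in five; this step's correction lies inside that range. An estimate for a further step of the class: its electronic barrier with 4.1 kcal/mol taken off, give or take 1.7 kcal/mol; at least four counted steps in five bear that out. The rule's answer for this step is 67.8 kcal/mol, the calculated barrier 67.0 kcal/mol; they part by 0.8 kcal/mol: inside the margin.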